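The bonds that have to go in `N#CC[C:3]1=[CH:7][CH2:5][S:6](=O)(=O)[C@@H:8]1c1ccccc1>>N#CC/[C:3]([CH:7]=[CH2:5])=[CH:8]\c1ccccc1.O=[S:6]=O` are C5-S6 and C8-S6: both break, and the drawing shows no bond forming between atoms that were apart. In `N#CC[C:3]1=[CH:7][CH2:5][S:6](=O)(=O)[C@@H:8]1c1ccccc1`, S6 carries two oxygens and closes a five-membered ring with C3, C7, C5 and C8; C8 bears the phenyl ring and C3 the cyanomethyl group. On the way to `[CH2:5]=[CH:7]/[C:3](=[CH:8]/c1ccccc1)CC#N`, C7-C3 drops to a single bond, C5-C7 rises to a double bond and C3-C8 rises to a double bond. S6 leaves with both of its oxygens as `O=S=O`.

As drawn, from left to right, this step is a cheletropic loss of sulfur dioxide from a 3-sulfolene to a diene.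

How high does the saddle point of this step lie above the reactant, what energy separates the two sides, and how far do those numbers differ from one level of theory to another? The saddle point and the minima on both sides were optimised at B3LYP-D3(BJ)/def2-SVP, and each further level here is a single point on those geometries. Unless something else is named, an energy here is an electronic energy at B3LYP-D3(BJ)/def2-SVP in the gas phase, and a barrier is counted from the reactant at its lowest located minimum.

For the saddle point so found, the calculation gives a barrier of 19.1 kcal/mol in electronic energy above the reactant at its lowest located minimum at B3LYP-D3(BJ)/def2-SVP in the gas phase. Between the two sides of the step stands a reaction energy in electronic energy between the separate, relaxed molecules of the two sides at B3LYP-D3(BJ)/def2-SVP in the gas phase that comes to 7.4 kcal/mol.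

The single points begin on the basis set of the optimisation, where the saddle point stands at a barrier of 18.4 kcal/mol in electronic energy above the reactant at its lowest located minimum at B3LYP/def2-SVP//B3LYP-D3(BJ)/def2-SVP in the gas phase. In electronic energy in the gas phase, the change from B3LYP-D3(BJ)/def2-SVP to B3LYP/def2-SVP//B3LYP-D3(BJ)/def2-SVP moves the barrier, counted from the reactant at its lowest located minimum, by 0.7 kcal/mol, which counts as about the same. The two sides of the step come out with a reaction energy in electronic energy between the separate, relaxed molecules of the two sides at B3LYP/def2-SVP//B3LYP-D3(BJ)/def2-SVP in the gas phase that comes to -1.1 kcal/mol.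

What does a second functional give on that basis set? The saddle point now carries a barrier of 27.6 kcal/mol in electronic energy above the reactant at its lowest located minimum at ωB97X-D/def2-SVP//B3LYP-D3(BJ)/def2-SVP in the gas phase. In electronic energy in the gas phase, the change from B3LYP-D3(BJ)/def2-SVP to ωB97X-D/def2-SVP//B3LYP-D3(BJ)/def2-SVP raises the barrier, counted from the reactant at its lowest located minimum, by 8.5 kcal/mol. For the two sides, these single points yield a reaction energy in electronic energy between the separate, relaxed molecules of the two sides at ωB97X-D/def2-SVP//B3LYP-D3(BJ)/def2-SVP in the gas phase that comes to 11.8 kcal/mol.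

And once the basis set changes while that functional stays? The saddle point then has a barrier of 28.3 kcal/mol in electronic energy above the reactant at its lowest located minimum at ωB97X-D/6-311+G(d,p)//B3LYP-D3(BJ)/def2-SVP in the gas phase. In electronic energy in the gas phase, the change from B3LYP-D3(BJ)/def2-SVP to ωB97X-D/6-311+G(d,p)//B3LYP-D3(BJ)/def2-SVP raises the barrier, counted from the reactant at its lowest located minimum, by 9.2 kcal/mol. The two sides of the step stand at a reaction energy in electronic energy between the separate, relaxed molecules of the two sides at ωB97X-D/6-311+G(d,p)//B3LYP-D3(BJ)/def2-SVP in the gas phase that comes to 11.4 kcal/mol.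

One further functional on that basis set remains, and it assigns the saddle point a barrier of 27.1 kcal/mol in electronic energy above the reactant at its lowest located minimum at M06-2X/6-311+G(d,p)//B3LYP-D3(BJ)/def2-SVP in the gas phase. In electronic energy in the gas phase, the change from B3LYP-D3(BJ)/def2-SVP to M06-2X/6-311+G(d,p)//B3LYP-D3(BJ)/def2-SVP raises the barrier, counted from the reactant at its lowest located minimum, by 8.0 kcal/mol. The final entry for the two sides is a reaction energy in electronic energy between the separate, relaxed molecules of the two sides at M06-2X/6-311+G(d,p)//B3LYP-D3(BJ)/def2-SVP in the gas phase that comes to 12.7 kcal/mol.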